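In the reaction `CC(N)[CH:1]1C[CH2:2]1.[OH2:7]>>CC(N)[CH2:1]C[CH2:2][OH:7]`, C1-H7 forms, C2-O7 forms, O7-H7 breaks and C2-C1 breaks. In this step a carbon-hydrogen bond forms, a carbon-oxygen bond forms, a carbon-carbon bond breaks and a hydrogen-oxygen bond breaks; the steps of its class, steps that start from two molecules, taken from a public data set and computed anew, all share this pattern of bonds between the same elements. Membership goes by the changing bonds and by which of them share an atom, not by what else the molecules bear; the largest member has 10 non-hydrogen atoms.

One partner is a cyclopropane ring with one side chain, attached at C1. C1 is the ring carbon that carries one hydrogen and that side chain. C2 is a ring methylene, and the third ring carbon, an unlabelled methylene, is bonded to both C1 and C2. The side-chain carbon next to C1 carries an amine group, a methyl group and one hydrogen. The other partner is water, in which O7 holds H7 and a second hydrogen. At the saddle point, C1, H7, O7 and C2 form a ring of four atoms. The product is an open-chain amino alcohol. C1 is now a methylene carrying the former H7, and C2 is a methylene at the end of the chain carrying the hydroxyl group of O7, with the unlabelled carbon between them.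

Electronic energies in the gas phase, barriers from the separated molecules; both levels on geometries from B3LYP-D3(BJ)/def2-SVP. This step's barrier is 78.0 kcal/mol at B3LYP/def2-SVP and 74.8 kcal/mol at B3LYP-D3(BJ)/def2-SVP: it moves by -3.2 kcal/mol. Of its class 69 steps are computed alike: for them that move has a median of -4.2 kcal/mol, and eight of ten lie between -5.2 kcal/mol and -3.4 kcal/mol: this step lies over the upper end of that span. To estimate the barrier at B3LYP-D3(BJ)/def2-SVP of a next step computed alike, take its barrier at B3LYP/def2-SVP, add the median of the class and keep 1.0 kcal/mol as allowance; eight of ten or more of the counted steps lay inside. This step's own barriers, 78.0 kcal/mol at B3LYP/def2-SVP and 74.8 kcal/mol at B3LYP-D3(BJ)/def2-SVP, differ by 3.2 kcal/mol; the class's median added gives a sum of 73.8 kcal/mol, 1.0 kcal/mol away: within the allowance; the allowance is the longer of the span's two sides from the median, so a step beyond the end nearer the median can still lie within the allowance. This step belongs to the 69 steps counted.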